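Which bonds have to be made and broken in `CO[C@H]1C[C@@H:6]2[N:5]=[N:3][C@@:8]1(C)[N:9]=[N:2]2>>CO[C@H]1C[CH:6]=[N:5][N:3]=[C:8]1C.[N:2]#[N:9]`? Two bonds break, C8-N9 and N2-C6, and you can read that straight off the labels. Is any new pair of atoms joined? None is: every other change happens between atoms that are bonded already in the reactant.

So take the reactant apart in your head. What is `CO[C@H]1C[C@H:6]2[N:2]=[N:9][C@:8]1(C)[N:3]=[N:5]2`? It is a bicyclic skeleton with two bridgehead carbons, C6 and C8, and three bridges between them. One bridge is the pair N5 and N3, joined by a double bond, with N5 on C6 and N3 on C8. The second bridge is the pair N9 and N2, also joined by a double bond, with N9 on C8 and N2 on C6. The third bridge has two carbons: a methylene group on C6, and beside it a carbon with a methoxy group, which is bonded to C8. C8 also carries a methyl group, and C6 carries a hydrogen. Any two bridges close a six-membered ring.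

Now, what happens to N9 and N2 once C8-N9 and N2-C6 are gone? They have lost their links to the skeleton and leave as `[N:2]#[N:9]`, so N9-N2 rises to a triple bond. And the bridgeheads? Each has lost a bond to nitrogen, and each makes up for it in the bridge that stays: C8-N3 rises to a double bond, and C6-N5 rises to a double bond. What does that do to the nitrogens between them? N5-N3 drops to a single bond. What is left is the six-membered ring of `CO[C@H]1CC=NN=C1C`, with two carbon-nitrogen double bonds joined by a nitrogen-nitrogen single bond. The methylene group, the methoxy group and the methyl group are untouched. All six of these bond changes belong to the same step.

Energies are electronic, at B3LYP-D3(BJ)/def2-SVP; the barrier is counted from the minimum at the reactant end of the path; each number in a solvent rests on single points at the gas-phase geometries and is set against the gas phase; 0.5 kcal/mol or less counts as about the same. For this loss of dinitrogen the calculation gives a barrier of 8.8 kcal/mol in the gas phase. Acetonitrile raises the barrier by 0.1 kcal/mol in the conductor-like model and raises it by 0.4 kcal/mol in SMD: both count as about the same as in the gas phase. Toluene raises the barrier by 0.1 kcal/mol in the conductor-like model and raises it by 0.2 kcal/mol in SMD: both count as about the same as in the gas phase. In the conductor-like model the barrier comes out about the same in acetonitrile and in toluene: 0.0 kcal/mol apart. Charges are IAO charges. The labelled atoms are the bridgehead carbons C6 and C8 and the four ring nitrogens N2, N3, N5 and N9; at them C8-N9 and N2-C6 break, N9-N2 rises to a triple bond, C8-N3 and C6-N5 rise to double bonds, and N5-N3 drops to a single bond. At the transition state the labelled atoms bear about as much charge, signs aside, as at the reactant end of the path. Take 100 steps computed alike whose labelled atoms bear about as much charge, signs aside, at the transition state: acetonitrile in the conductor-like model lowers the barrier in 51 of them, leaves it about the same in 33 and raises it in 16; this step is among the 33 with about the same barrier; in SMD acetonitrile leaves this step's barrier about the same.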